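`C/[N+:7]([O-:8])=[CH:5]/c1ccc(Cl)cc1.C[C:4]#[C:3]Br`

The nitrogen N7 carries a methyl group and the oxygen O8, and its neighbour C5 carries one hydrogen and a para-chlorophenyl ring. In the second molecule, C4 carries a methyl group and C3 a bromine atom. With these labels, the reaction is `C/[N+:7]([O-:8])=[CH:5]/c1ccc(Cl)cc1.C[C:4]#[C:3]Br>>C[N:7]1[O:8][C:4](C)=[C:3](Br)[C@@H:5]1c1ccc(Cl)cc1`.

As drawn, from left to right, this step is a 1,3-dipolar cycloaddition of a nitrone to an alkyne.

Two bonds form, C5-C3 and O8-C4. In the product, C5, C3, C4, O8 and N7 make up a five-membered ring, C3-C4 drops from a triple to a double bond, and C5-N7 drops to a single bond. At the saddle point, the reacting atoms form a ring of five atoms.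

That saddle point and the minima on both sides were optimised at B3LYP-D3(BJ)/def2-SVP. Each further level is a single point on those geometries. How high is the barrier to this step, and how far does its number differ from one level to another? How much energy separates the two sides of the reaction?

The setting, unless another is named: electronic energy, B3LYP-D3(BJ)/def2-SVP, the gas phase, with a barrier measured from the separated molecules.

Start with the shifts, and with the dispersion term: what does it do to the barrier? At B3LYP-D3(BJ)/def2-SVP, in electronic energy, the D3(BJ) dispersion term lowers the barrier, counted from the separated molecules, by 10.0 kcal/mol.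

The next level to ask about is M06-2X/def2-TZVP, with its own functional and its own basis set. In electronic energy in the gas phase, the change from B3LYP-D3(BJ)/def2-SVP to M06-2X/def2-TZVP//B3LYP-D3(BJ)/def2-SVP raises the barrier, counted from the separated molecules, by 7.0 kcal/mol.

What, then, are the barriers themselves at the three levels? Keeping the structures of the saddle point and of the minima on both sides as B3LYP-D3(BJ)/def2-SVP gave them, the barrier in electronic energy above the separated molecules in the gas phase is 9.7 kcal/mol at B3LYP-D3(BJ)/def2-SVP, 19.7 kcal/mol at B3LYP/def2-SVP and 16.7 kcal/mol at M06-2X/def2-TZVP.

The two ends of the step remain, taken in the same order of levels. The geometry's own level assigns the step a -48.8 kcal/mol reaction energy in electronic energy between the separate, relaxed molecules of the two sides at B3LYP-D3(BJ)/def2-SVP in the gas phase. Next comes a -39.5 kcal/mol reaction energy in electronic energy between the separate, relaxed molecules of the two sides at B3LYP/def2-SVP//B3LYP-D3(BJ)/def2-SVP in the gas phase. The third level yields a -48.2 kcal/mol reaction energy in electronic energy between the separate, relaxed molecules of the two sides at M06-2X/def2-TZVP//B3LYP-D3(BJ)/def2-SVP in the gas phase.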